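Take the step as drawn: `Fc1cccc([N:9]=[N+:5]=[N-:3])c1.CS[C:1]#[C:7]C>>CS[c:1]1[n:9](-c2cccc(F)c2)[n:5][n:3][c:7]1C`. On the azide, N9 carries the aromatic ring, which has its fluorine in the meta position, while the end nitrogen N3 carries no group at all. On the alkyne, C1 bears the methylthio group and C7 bears a methyl group. The step drawn here, read from left to right, is a 1,3-dipolar cycloaddition of an azide to an alkyne. Two bonds form, N9-C1 and N3-C7. The first joins the nitrogen with the aromatic ring to the carbon with the sulfur, and the second joins the end nitrogen to the carbon with the methyl group. The product `CSc1c(C)nnn1-c1cccc(F)c1` is a five-membered ring of three nitrogens and two carbons, with the methylthio group and the aromatic ring on neighbouring ring atoms.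

A chemist planning this reaction has plain questions. How high is the barrier on the way to that ring? How much energy comes out by the end? And how far do those two numbers differ from one level of theory to another? The saddle point and the minima on both sides were optimised at B3LYP-D3(BJ)/def2-SVP, and every other level here is a single point on those geometries.

The setting, unless another is named: electronic energy, B3LYP-D3(BJ)/def2-SVP, the gas phase, with a barrier measured from the separated molecules. Reaching the saddle point takes, in the calculation, a barrier of 14.4 kcal/mol above the separated molecules, in electronic energy at B3LYP-D3(BJ)/def2-SVP in the gas phase. Between the two ends of the step the calculation finds a reaction energy that comes to -69.1 kcal/mol between the separate, relaxed molecules of the two sides, in electronic energy at B3LYP-D3(BJ)/def2-SVP in the gas phase.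

What happens with B3LYP/6-31G(d) on those structures? The saddle point now stands at a barrier of 20.6 kcal/mol above the separated molecules, in electronic energy at B3LYP/6-31G(d)//B3LYP-D3(BJ)/def2-SVP in the gas phase. For the two ends of the step, the result is a reaction energy that comes to -61.2 kcal/mol between the separate, relaxed molecules of the two sides, in electronic energy at B3LYP/6-31G(d)//B3LYP-D3(BJ)/def2-SVP in the gas phase. Set beside the geometry's own level, in electronic energy in the gas phase, the change from B3LYP-D3(BJ)/def2-SVP to B3LYP/6-31G(d)//B3LYP-D3(BJ)/def2-SVP raises the barrier, counted from the separated molecules, by 6.2 kcal/mol.

And what about M06-2X/6-31G(d)? Here the saddle point stands at a barrier of 19.2 kcal/mol above the separated molecules, in electronic energy at M06-2X/6-31G(d)//B3LYP-D3(BJ)/def2-SVP in the gas phase. The two ends of the step are separated by a reaction energy that comes to -73.7 kcal/mol between the separate, relaxed molecules of the two sides, in electronic energy at M06-2X/6-31G(d)//B3LYP-D3(BJ)/def2-SVP in the gas phase. Once more beside the geometry's own level, in electronic energy in the gas phase, the change from B3LYP-D3(BJ)/def2-SVP to M06-2X/6-31G(d)//B3LYP-D3(BJ)/def2-SVP raises the barrier, counted from the separated molecules, by 4.8 kcal/mol. Outside that comparison, ωB97M-V/def2-TZVP, which benchmarks usually find more accurate, gives this step a barrier of 20.7 kcal/mol and a reaction energy of -69.7 kcal/mol on the same geometries.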